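Groups on the reacting atoms, read straight off this drawing: `FC(F)(F)[C:9]#[N+:8][O-:2].C/[N:7]=[CH:4]/CC(F)(F)F>>C[N:7]1[C:9](C(F)(F)F)=[N:8][O:2][C@H:4]1CC(F)(F)F`.

The step drawn here, read from left to right, is a 1,3-dipolar cycloaddition of a nitrile oxide to an imine.

Start with the nitrile oxide, `FC(F)(F)[C:9]#[N+:8][O-:2]`. C9 carries a trifluoromethyl group and is joined by a triple bond to N8. N8 bears the formal plus charge and carries O2, which bears the formal minus charge. Now the imine, `C/[N:7]=[CH:4]/CC(F)(F)F`. N7 carries a methyl group and is joined by a double bond to C4. C4 carries one hydrogen and a methylene group, and that methylene carries a second trifluoromethyl group. The drawing puts the methyl group and the methylene group on opposite sides of the double bond. One trifluoromethyl group therefore sits directly on a reacting carbon, C9, while the other sits one carbon away from the reacting carbon C4.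

Two bonds form, and each joins one molecule to the other. C9-N7 forms between the nitrile oxide carbon and the imine nitrogen. O2-C4 forms between the oxygen and the imine carbon. C9-N8 drops to a double bond, and N7-C4 drops to a single bond. O2-N8 is drawn as a single bond on both sides of the arrow. At the saddle point, C9, N8, O2, C4 and N7 form a ring of five atoms.

What is new in the product, `C[N:7]1[C:9](C(F)(F)F)=[N:8][O:2][C@H:4]1CC(F)(F)F`, is a five-membered ring, drawn neutral, closed by the two new bonds. C9 keeps its trifluoromethyl group and now bears N7 and a double bond to N8. C4 now bears O2 and is a stereocentre, drawn as one configuration.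

The geometries come from B3LYP-D3(BJ)/def2-SVP; the barriers, electronic energies in the gas phase, count from the separated molecules.

This step's barrier is 3.1 kcal/mol at B3LYP-D3(BJ)/def2-SVP and 7.1 kcal/mol at B3LYP-D3(BJ)/def2-TZVP: it moves by +4.0 kcal/mol.

In its class, 66 steps computed alike, the same change comes to +3.1 kcal/mol in the median and to between +2.1 kcal/mol and +4.2 kcal/mol in eight of ten: this step lies inside that span.

For a next step of this class computed alike: add the class's median to the barrier at B3LYP-D3(BJ)/def2-SVP and allow for 1.1 kcal/mol: in eight of ten or more of these steps the sum lay that near the barrier at B3LYP-D3(BJ)/def2-TZVP.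

For this step too the sum came within the allowance: 6.2 kcal/mol, 0.9 kcal/mol from its barrier at B3LYP-D3(BJ)/def2-TZVP; without the median added the miss is 4.0 kcal/mol; this step is one of the 66 steps counted.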